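Five atoms make up the ring in which the bonds change at the saddle point of `C=CC[N+:7](=[CH2:6])[O-:1].C[Se][CH:8]=[CH2:3]>>C=CC[N:7]1[CH2:6][CH2:3][C@H:8]([Se]C)[O:1]1`: O1, N7 and C6 from one molecule, C8 and C3 from the other. The transition state is exo.

What does each molecule bring to that ring? `C=CC[N+:7](=[CH2:6])[O-:1]` brings three atoms in a row: C6 is a methylene end doubly bonded to N7, N7 bears a formal plus charge and the allyl group, and O1, singly bonded to N7, bears a formal minus charge. `[CH2:3]=[CH:8][Se]C` brings the other two: C8 and C3 are the carbons of a vinyl group, with C8 bonded to the selenium of the methylselanyl group and C3 a methylene end.

Which ends meet? The drawn product has C6 bonded to C3 and O1 bonded to C8, so one methylene end meets the other, and the oxygen meets the carbon that bears selenium. Two bonds form in the same step.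

What becomes of the two double bonds at the reacting ends? C6-N7 drops to a single bond, and C3-C8 drops to a single bond. N7 keeps the allyl group, and C8 keeps the methylselanyl group. N7 and O1 stay bonded to each other, and both are neutral as drawn in the product.

What stands at the end? `C=CC[N:7]1[CH2:6][CH2:3][C@H:8]([Se]C)[O:1]1` is a saturated five-membered ring, which runs N7, C6, C3, C8, O1 and back to N7. C6 and C3 are now ring methylene groups, and C8 is a stereocentre as drawn. The double bond of the allyl group is drawn unchanged on both sides.

No structure was relaxed in a solvent: each number there rests on single points at the gas-phase geometries and is set against the gas phase; energies are electronic, at B3LYP-D3(BJ)/def2-SVP, the barrier counted from the complex of the two partners; 0.5 kcal/mol or less counts as about the same.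

For this saddle point the calculation gives a barrier of 13.6 kcal/mol in the gas phase.

In acetonitrile the conductor-like model raises the barrier by 0.4 kcal/mol and SMD lowers it by 0.4 kcal/mol: both count as about the same as in the gas phase.

In toluene the conductor-like model raises the barrier by 0.2 kcal/mol and SMD lowers it by 0.3 kcal/mol: both count as about the same as in the gas phase.

Between the two solvents in the conductor-like model the barrier differs by 0.2 kcal/mol, which counts as about the same.

Charges are IAO charges.

The labelled atoms are O1, N7 and C6 of the nitrone and C3 and C8 of the vinyl group; at them C6-C3 and O1-C8 form, while C6-N7 and C3-C8 drop to single bonds.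

The labelled atoms bear 0.28 e less charge, whatever its sign, at the transition state than at the reactant end of the path.

Take 100 steps computed alike whose labelled atoms bear over 0.10 e less charge, signs aside, at the transition state: acetonitrile in the conductor-like model lowers the barrier in 31 of them, leaves it about the same in 36 and raises it in 33; this step is among the 36 with about the same barrier; in SMD acetonitrile leaves this step's barrier about the same.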